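Look first at what sits around the reacting atoms. In `C=CC[N+:2](=[CH2:1])[O-:6]`, C1 is a bare methylene end, double-bonded as drawn to N2; N2 carries a formal positive charge and an allyl group, and O6 carries the formal negative charge. In `FC(F)(F)[CH:8]=[CH2:7]`, C7 is the unsubstituted alkene end and C8 bears the trifluoromethyl group. What has to happen? C1-C7 forms and O6-C8 forms, so a five-membered ring closes, giving `C=CC[N:2]1[CH2:1][CH2:7][C@H:8](C(F)(F)F)[O:6]1`; C1-N2 drops to a single bond, and C7-C8 drops to a single bond as well. The saddle point treated here is the exo one, with the reacting atoms in a ring of five.

How high would you put the climb with only these drawings before you? The forecaster reasoned that a small dipole with an unsubstituted carbon end should be fairly reactive. It reasoned that the trifluoromethyl group would pull electron density from the alkene and make it a reasonable partner. The forecaster thought that the same group would also get in the way at C8, so it expected a barrier that is not very low. For the reaction energy, the forecaster argued that two new sigma bonds should outweigh the delocalization given up by the dipole, and it expected a clearly energy-releasing step, perhaps trimmed a little by the trifluoromethyl group.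

Now you need a convention: what follows is electronic energy at ωB97M-V/def2-TZVP on geometries from B3LYP-D3(BJ)/def2-SVP in the gas phase wherever nothing else is named, with each barrier counted from the separated molecules. The saddle point then stands at a barrier of 8.8 kcal/mol in electronic energy above the separated molecules at ωB97M-V/def2-TZVP//B3LYP-D3(BJ)/def2-SVP in the gas phase. On that height, the blind forecast of 14.5 kcal/mol for the barrier in electronic energy above the separated molecules at ωB97M-V/def2-TZVP//B3LYP-D3(BJ)/def2-SVP in the gas phase lies 5.7 kcal/mol over the calculated value. The ring closure as a whole comes with a -37.5 kcal/mol reaction energy in electronic energy between the separate, relaxed molecules of the two sides at ωB97M-V/def2-TZVP//B3LYP-D3(BJ)/def2-SVP in the gas phase. The blind forecast of -29.0 kcal/mol for the reaction energy in electronic energy between the separate, relaxed molecules of the two sides at ωB97M-V/def2-TZVP//B3LYP-D3(BJ)/def2-SVP in the gas phase lies 8.5 kcal/mol over the calculated value.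

Is that the only barrier you can quote for this saddle point? Walk through the kinds of energy. With the vibrational ground level included you have a barrier of 10.3 kcal/mol in electronic energy with zero-point energy above the separated molecules at ωB97M-V/def2-TZVP//B3LYP-D3(BJ)/def2-SVP in the gas phase. Next comes a barrier of 9.6 kcal/mol in enthalpy above the separated molecules at ωB97M-V/def2-TZVP//B3LYP-D3(BJ)/def2-SVP in the gas phase. The following kind is a barrier of 23.3 kcal/mol in free energy (harmonic, 1 atm) above the separated molecules at ωB97M-V/def2-TZVP//B3LYP-D3(BJ)/def2-SVP in the gas phase. What does the treatment of low modes after Grimme change? Each vibration's entropy is placed between that of a harmonic oscillator and that of a free rotor, closer to the rotor the softer the vibration, while zero-point energy and enthalpy stay harmonic. Treated so, the same saddle point has a barrier of 24.0 kcal/mol in free energy (low modes after Grimme, 1 atm) above the separated molecules at ωB97M-V/def2-TZVP//B3LYP-D3(BJ)/def2-SVP in the gas phase. Change the standard state and you read a barrier of 22.1 kcal/mol in free energy (low modes after Grimme, 1 M) above the separated molecules at ωB97M-V/def2-TZVP//B3LYP-D3(BJ)/def2-SVP in the gas phase.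

What do other levels make of the same geometries? Side by side, with the saddle point and the minima on both sides kept as optimised at B3LYP-D3(BJ)/def2-SVP, the barrier in electronic energy above the separated molecules in the gas phase comes to 3.2 kcal/mol at B3LYP-D3(BJ)/def2-SVP, 8.8 kcal/mol at B3LYP-D3(BJ)/def2-TZVP, 7.0 kcal/mol at M06-2X/6-311+G(d,p), 9.2 kcal/mol at M06-2X/def2-TZVP and 8.8 kcal/mol at ωB97M-V/def2-TZVP. Finally the surroundings: going from the gas phase to a conductor-like polarizable continuum model of acetonitrile at B3LYP-D3(BJ)/def2-SVP, in electronic energy, raises the barrier, counted from the separated molecules, by 1.8 kcal/mol. With the other acetonitrile model, going from the gas phase to the SMD (solvation model based on density) continuum model of acetonitrile at B3LYP-D3(BJ)/def2-SVP, in electronic energy, moves the barrier, counted from the separated molecules, by 0.7 kcal/mol, which counts as about the same. For toluene, going from the gas phase to the SMD (solvation model based on density) continuum model of toluene at B3LYP-D3(BJ)/def2-SVP, in electronic energy, moves the barrier, counted from the separated molecules, by 0.5 kcal/mol, which counts as about the same.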